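At the reactant end of the path two separate molecules lie side by side in a complex, and every bond is still as drawn. One partner is `C/[N+:8]([CH2-:4])=[CH:6]/C#N`. Its nitrogen N8 carries a methyl group and the formal positive charge; on one side it is joined to the methylene carbon C4, which carries the formal negative charge, and on the other side it is joined to C6, which bears one hydrogen and the cyano group. The other partner is the alkyne `CS[C:7]#[C:3]C`. Its triple bond runs between C7, which holds the methylthio group, and C3, which holds a methyl group. The product is `CS[C:7]1=[C:3](C)[CH2:4][N:8](C)[C@H:6]1C#N`, a ring of five atoms made up of C7, C3, C4, N8 and C6. Reading the two sides against each other shows what has to happen. C6-C7 forms and C4-C3 forms, so the ring closes at both ends of the three-atom unit C4, N8, C6. The alkyne bond C7-C3 drops to a double bond, which remains inside the ring. In the product N8 is a neutral amine nitrogen with three single bonds, and C6 has become a carbon with four different neighbours, bearing the cyano group next to the sulfur-substituted ring carbon.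

Several things remain open. Does the ring close in a single passage, or does an intermediate with only one new bond lie on the way? Where along the bond changes does the energy maximum stand, and how high is it? How do the two new bonds stand at chosen points of the path?

Two conventions come before any number. For the extent of bonding, the bond orders are of Wiberg's kind, in the IAO basis. For the energies, the level is B3LYP-D3(BJ)/def2-SVP in the gas phase and the energies are given in electronic energy, unless something else is named; a barrier is counted from the complex of the two partners.

On the shape of the profile, the path runs in one stage. The place to look next is the climb, at the two carbon-carbon contacts that will close the ring: at 25% of the stretch of the path in which the bonds change the electronic energy at B3LYP-D3(BJ)/def2-SVP in the gas phase is 9.4 kcal/mol above the complex of the two partners, with C6-C7 at 2.61 Å (bond order 0.14), C4-C3 at 2.40 Å (0.20). The maximum itself is the next item, and the transition state comes at 30% of the stretch of the path in which the bonds change. In terms of bonding, judged by how far the bond changes have come, the transition state is early. The height of this saddle point comes out as a barrier of 9.7 kcal/mol in electronic energy above the complex of the two partners at B3LYP-D3(BJ)/def2-SVP in the gas phase. A single-point energy on the same geometries yields a barrier of 9.8 kcal/mol in electronic energy above the complex of the two partners at ωB97M-V/def2-TZVP//B3LYP-D3(BJ)/def2-SVP in the gas phase.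

How do the two new bonds progress? For the bond at the cyano-bearing carbon, C6-C7 reaches half of its change at 57% of the stretch of the path in which the bonds change. For the bond at the methylene carbon, C4-C3 reaches half of its change at 45% of that stretch.

What remains is the product end of the path, where the ring atoms approach the distances of ordinary single bonds and the energy of the ring closure has been set free. The quantities to read there are again the two new contacts and the energy against the starting complex: at 98% of the stretch of the path in which the bonds change the electronic energy at B3LYP-D3(BJ)/def2-SVP in the gas phase is 44.0 kcal/mol below the complex of the two partners, with C6-C7 at 1.64 Å (bond order 0.90), C4-C3 at 1.54 Å (0.97).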